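Start with what sits around the reacting atoms. The boron compound `CO[B:2](OC)[CH2:8][C:5]#[C:9]C(F)(F)F` has B2 carrying two methoxy groups and the methylene carbon C8; C8 is attached to C5, one end of the triple bond, and the other end, C9, bears a trifluoromethyl group. The second molecule on the left, `C[CH:3]=[O:7]`, is acetaldehyde: its carbonyl carbon C3 carries a methyl group and a hydrogen, and O7 is the carbonyl oxygen. On the right stands one molecule, `CO[B:2](OC)[O:7][C@@H:3](C)[C:9](C(F)(F)F)=[C:5]=[CH2:8]`. The whole step as drawn is `CO[B:2](OC)[CH2:8][C:5]#[C:9]C(F)(F)F.C[CH:3]=[O:7]>>CO[B:2](OC)[O:7][C@@H:3](C)[C:9](C(F)(F)F)=[C:5]=[CH2:8]`. As drawn, from left to right, this step is a propargylboration of an aldehyde, in which the far end of the triple bond takes the carbonyl carbon over a ring of six.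

Two new bonds appear on the product side. C9-C3 forms, joining the alkyne carbon that holds the trifluoromethyl group to the former carbonyl carbon. B2-O7 forms as well, tying boron to the former carbonyl oxygen. One bond is gone: C8-B2 breaks, and C8 ends up as a methylene end with its two hydrogens and no boron on it. The carbon chain is rewritten too. C5-C8, a single bond on the left, rises to a double bond, while C9-C5, a triple bond on the left, is a double bond on the right. O7-C3 drops to a single bond. In the product C5 is double-bonded to both C8 and C9: an allene. C3 has four different partners, namely hydrogen, the methyl group, O7 and C9, and the product is drawn with one defined configuration at that carbon. B2 is bonded to three oxygens, a borate ester.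

All energies are electronic energies in the gas phase; each reaction energy is taken between the separate, relaxed molecules of the two sides; one set of geometries, optimised at B3LYP-D3(BJ)/def2-SVP, serves both levels. This step's reaction energy reads -44.3 kcal/mol at B3LYP/def2-SVP and -50.3 kcal/mol at B3LYP-D3(BJ)/def2-SVP: a shift of -6.0 kcal/mol. Over 34 counted steps of this class, the median shift is -5.1 kcal/mol and eight of ten fall between -6.5 kcal/mol and -4.4 kcal/mol; among those counted, this step lies inside that span. For a further step in this class, the estimate of the reaction energy at B3LYP-D3(BJ)/def2-SVP is the value at B3LYP/def2-SVP less 5.1 kcal/mol; 1.4 kcal/mol is the margin (how far that span reaches from its median); the margin is on the shift between the two levels alone, not on how accurate either level is. On this step: -44.3 kcal/mol less 5.1 kcal/mol gives -49.4 kcal/mol; the calculation at B3LYP-D3(BJ)/def2-SVP has -50.3 kcal/mol; the difference, 0.9 kcal/mol, is inside the margin.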